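`F[C:2]([O:5][CH2:1][C:4]#[CH:3])=[CH2:9]`

Let me look at what is drawn. Fluorine sits on C2. C2 also carries O5 and a double bond to the methylene end C9. O5 leads on to the methylene carbon C1, and C1 is joined to C4 of a terminal alkyne whose far end is C3.

I write the step out: `F[C:2]([O:5][CH2:1][C:4]#[CH:3])=[CH2:9]>>F[C:2](=[O:5])[CH2:9][CH:3]=[C:4]=[CH2:1]`.

As drawn, from left to right, this step is a propargyl Claisen-type [3,3]-sigmatropic rearrangement to an allene.

Now I read the changes off the drawing. C9-C3 forms and O5-C1 breaks. C2-O5 rises to a double bond, and C9-C2 drops to a single bond. C1-C4 rises to a double bond, and C4-C3 goes from triple to double in the allene. The reacting atoms C9, C2, O5, C1, C4 and C3 form a ring of six atoms at the transition state.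

What should this cost? The forecaster reasoned that fluorine on C2 would withdraw electrons through the bonds and donate only weakly. It reasoned that this should bring no strong acceleration. The forecaster expected positive character at C2 to be penalised by the fluorine. It expected the alkyne to be a poorer partner than an alkene, since C3 would have to bend away from linearity. The forecaster concluded that both effects would push the barrier upward.

And the energy of the whole step? The forecaster argued that trading a carbon-oxygen single bond and a carbon-carbon double bond for a carbon-oxygen double bond and a carbon-carbon single bond would be a strong driving force. It expected the acyl fluoride carbonyl to help further. It expected the allene to take some of that back. The forecaster concluded that the step would release a clear but moderate amount of energy.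

Now for energies: what follows is electronic energy at ωB97M-V/def2-TZVP on geometries from B3LYP-D3(BJ)/def2-SVP in the gas phase wherever nothing else is named, with each barrier counted from the reactant at its lowest located minimum. The climb to the saddle point comes to a barrier of 24.3 kcal/mol in electronic energy above the reactant at its lowest located minimum at ωB97M-V/def2-TZVP//B3LYP-D3(BJ)/def2-SVP in the gas phase. Concerning that height, the blind forecast of 32.0 kcal/mol for the barrier in electronic energy above the reactant at its lowest located minimum at ωB97M-V/def2-TZVP//B3LYP-D3(BJ)/def2-SVP in the gas phase lies 7.7 kcal/mol over the calculated value.

I go through the kinds of energy one at a time. Zero-point energy comes next, with a barrier of 22.8 kcal/mol in electronic energy with zero-point energy above the reactant at its lowest located minimum at ωB97M-V/def2-TZVP//B3LYP-D3(BJ)/def2-SVP in the gas phase. Enthalpy is the following stop, at a barrier of 22.5 kcal/mol in enthalpy above the reactant at its lowest located minimum at ωB97M-V/def2-TZVP//B3LYP-D3(BJ)/def2-SVP in the gas phase. The harmonic treatment of free energy yields a barrier of 23.5 kcal/mol in free energy (harmonic, 1 atm) above the reactant at its lowest located minimum at ωB97M-V/def2-TZVP//B3LYP-D3(BJ)/def2-SVP in the gas phase.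

The treatment of low modes after Grimme places each vibration's entropy between that of a harmonic oscillator and that of a free rotor, closer to the rotor the softer the vibration, while zero-point energy and enthalpy stay harmonic. With it I reach a barrier of 23.3 kcal/mol in free energy (low modes after Grimme, 1 atm) above the reactant at its lowest located minimum at ωB97M-V/def2-TZVP//B3LYP-D3(BJ)/def2-SVP in the gas phase.

The molar standard state brings a barrier of 23.5 kcal/mol in free energy (harmonic, 1 M) above the reactant at its lowest located minimum at ωB97M-V/def2-TZVP//B3LYP-D3(BJ)/def2-SVP in the gas phase. Its low-mode counterpart is a barrier of 23.3 kcal/mol in free energy (low modes after Grimme, 1 M) above the reactant at its lowest located minimum at ωB97M-V/def2-TZVP//B3LYP-D3(BJ)/def2-SVP in the gas phase.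

Where does the step lead? The path ends at a reaction energy of -37.3 kcal/mol in electronic energy between the minima at the two ends of the path at ωB97M-V/def2-TZVP//B3LYP-D3(BJ)/def2-SVP in the gas phase. The geometry level alone gives a reaction energy of -38.6 kcal/mol in electronic energy between the minima at the two ends of the path at B3LYP-D3(BJ)/def2-SVP in the gas phase. The two sides taken apart show a reaction energy of -38.1 kcal/mol in electronic energy between the separate, relaxed molecules of the two sides at ωB97M-V/def2-TZVP//B3LYP-D3(BJ)/def2-SVP in the gas phase.

The blind forecast of -14.0 kcal/mol for the reaction energy in electronic energy between the separate, relaxed molecules of the two sides at ωB97M-V/def2-TZVP//B3LYP-D3(BJ)/def2-SVP in the gas phase lies 24.1 kcal/mol over the calculated value.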